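`Cl[C:8]([CH:3]=[CH2:6])=[CH2:2].C1CC1[CH:7]=[O:5]`

Six atoms make up the ring in which the bonds change at the transition state, which is exo: C2, C8, C3 and C6 of one molecule, and C7 and O5 of the other. The four carbons belong to `Cl[C:8]([CH:3]=[CH2:6])=[CH2:2]`, a butadiene with one chlorine atom on an inner carbon. C8 carries that chlorine and is double-bonded to the methylene end C2. C3, which bears one hydrogen, links C8 to the second methylene end, C6. The other two ring atoms are the carbonyl carbon and the carbonyl oxygen of `C1CC1[CH:7]=[O:5]`, cyclopropanecarbaldehyde. C7 bears one hydrogen and the cyclopropyl group, and O5 is the terminal oxygen.

Two new bonds join the molecules. At one end of the ring, C6-C7 forms, between a methylene end and the carbonyl carbon. At the other end, C2-O5 forms, between the chlorine-side methylene end and the oxygen. Within the four-carbon chain, C6-C3 drops to a single bond. C8-C2 also drops to a single bond, and C3-C8 rises to a double bond. In the former aldehyde group, C7-O5 drops to a single bond.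

The product is `Cl[C:8]1=[CH:3][CH2:6][C@@H:7](C2CC2)[O:5][CH2:2]1`, a dihydropyran in which O5 stands between C2 and C7. The chlorine stays on C8, an alkene carbon of the ring, which is flanked by C3 and the ring methylene C2. C3 keeps its one hydrogen, and C6 is now a ring methylene between C3 and C7. The cyclopropyl group stays on C7, which is bonded to O5, C6, one hydrogen and that group. This makes C7 a stereocentre, drawn here as a single enantiomer.

This reaction's class has a card, which rests on 54 reactions of our own computing; each is, as drawn, a hetero-Diels-Alder reaction of a diene with a heterodienophile, and has a path that joins its two ends; all of them are computed here along the path that takes the exo approach, form pairings other than those of a cyclopentadiene, a furan, butadiene or a 1-substituted open-chain diene with an aliphatic aldehyde, and have 7 to 10 non-hydrogen atoms in all. Energies are electronic energies at ωB97M-V/def2-TZVP//B3LYP-D3(BJ)/def2-SVP in the gas phase; a barrier counts from the separated molecules. On the card the middle eight tenths of the barriers run from 19.9 kcal/mol to 29.4 kcal/mol, around a median of 22.3 kcal/mol. The card's test on itself: each member is left out in turn and given the median of the others; the mean absolute error is 2.8 kcal/mol, and 52% of the estimates lie within two kcal/mol. The card's estimate for this reaction, made without it, comes to 22.3 kcal/mol. The calculation gives a barrier of 31.3 kcal/mol. Among the card's barriers this one lies over the upper end of the span that holds eight of ten. The estimate is 9.0 kcal/mol too low; this miss is larger than the card's mean error, 2.8 kcal/mol. At the saddle point, C6-C7 measures 1.74 Å to 2.08 Å in eight of ten of the card's reactions, 1.95 Å by the card's estimate and 2.09 Å in the calculation; C2-O5 measures 2.00 Å to 2.30 Å in eight of ten of the card's reactions, 2.19 Å by the card's estimate and 1.97 Å in the calculation. The saddle point is central, judged by how far the bond changes have come.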